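`[CH2:6]=[S+:4][O-:2].C/[CH:3]=[CH:7]\c1ccncc1>>C[C@@H:3]1[O:2][S:4][CH2:6][C@@H:7]1c1ccncc1`

`[CH2:6]=[S+:4][O-:2].C/[CH:3]=[CH:7]\C(F)(F)F>>C[C@H:3]1[O:2][S:4][CH2:6][C@H:7]1C(F)(F)F`

Read from left to right, both reactions drawn here are of one class: each is a 1,3-dipolar cycloaddition of a sulfine (a thiocarbonyl oxide) to an alkene.

One thing differs between the two drawings: the group on C7, which is a 4-pyridyl ring in the 4-pyridyl member and a trifluoromethyl group in the trifluoromethyl member. The pyridine ring is attached through the ring carbon opposite its nitrogen, and the carbon of the trifluoromethyl group bears three fluorines. The sulfine is the same molecule in both: a methylene carbon, C6, double-bonded to the sulfur S4, which also carries the oxygen O2. S4 bears a formal plus charge and O2 a formal minus charge. In each alkene the double bond runs between C3 and C7. C3 carries a methyl group and one hydrogen, C7 carries the varied group and one hydrogen, and the two groups stand cis across the double bond. In both members two new bonds form: C6-C7 joins the methylene end of the sulfine to one alkene carbon, and O2-C3 joins the oxygen to the other. C6-S4 drops to a single bond, and C7-C3 drops to a single bond. The varied group sits directly on C7, an atom that gains a bond. Each product is a saturated five-membered ring running O2, S4, C6, C7, C3 and back to O2, with both formal charges gone, the methyl group on C3 and the varied group on C7.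

Two barriers that lie 1.0 kcal/mol or less apart count as too close to call; all barriers here are electronic energies from one level, B3LYP-D3(BJ)/def2-SVP; the zero of both barriers is the separated molecules; both media use one set of geometries, optimised in the gas phase.

In the gas phase, the 4-pyridyl member has a barrier of 8.2 kcal/mol and the trifluoromethyl member one of 6.5 kcal/mol: the trifluoromethyl member has the lower barrier, by 1.7 kcal/mol.

In a conductor-like polarizable continuum model of acetonitrile the barrier is 10.0 kcal/mol for the 4-pyridyl member and 8.9 kcal/mol for the trifluoromethyl member: the two lie 1.1 kcal/mol apart, and the trifluoromethyl member has the lower barrier.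

The change from the gas phase to the conductor-like model of acetonitrile moves the 4-pyridyl member's barrier by +1.8 kcal/mol and the trifluoromethyl member's by +2.4 kcal/mol: the gap (the trifluoromethyl member's barrier less the 4-pyridyl member's) goes from -1.7 kcal/mol to -1.1 kcal/mol and so moves by 0.6 kcal/mol.

Over 436 counted pairs, made of 356 reactions of this class, the sizes of the moves have these medians: 2.2 kcal/mol for a barrier, 0.7 kcal/mol for a gap; for eight of ten gaps the move is 1.1 kcal/mol or less; counted over the 297 pairs whose gap is called in the gas phase: the same order in the conductor-like model of acetonitrile in 252, the other order in none, too close to call in 45; this pair is one of those counted.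

When a further pair of the class is taken up, take the gap in the gas phase as the estimate of the gap in the conductor-like model of acetonitrile, usually to within 1.1 kcal/mol; a barrier by itself moves by 2.2 kcal/mol in the median, at least twice as far as a gap (0.7 kcal/mol); what is counted is what the change of medium does to a pair's gap, not the error of the continuum model.

Here the gap moves by 0.6 kcal/mol, which is within the allowance of 1.1 kcal/mol; the trifluoromethyl member has the lower barrier in the gas phase and in the conductor-like model of acetonitrile alike: the order holds.

How often such an estimate holds was counted on some computed cases of the class; for further cases it may hold less often.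

The def2-SVP basis is too small for the bonds of oxidised sulfur. The gas-phase barriers are better taken from ωB97M-V/def2-TZVP, which on the same geometries gives 19.1 kcal/mol for the 4-pyridyl member and 17.8 kcal/mol for the trifluoromethyl member.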